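`CC/[CH:1]=[N+:7](/C)[O-:9].FC(F)C[C:5]#[CH:3]>>CC[C@@H:1]1[N:7](C)[O:9][CH:3]=[C:5]1CC(F)F`

`CC/[CH:1]=[N+:7](/C)[O-:9].FC[C:5]#[CH:3]>>CC[C@@H:1]1[N:7](C)[O:9][CH:3]=[C:5]1CF`

The two reactions drawn here belong to one class: read from left to right, each is a 1,3-dipolar cycloaddition of a nitrone to an alkyne.

The single change between the two structures is one group on the side chain of the alkyne: the difluoromethyl member has a difluoromethyl group where the fluoro member has a fluorine atom. In both members that group stands on a methylene carbon, and the methylene carbon is bonded to C5. The changed group is thus one atom removed from C5, an atom that gains a bond, and it stands on neither C5 nor C3. The nitrone is common to both members: C1 carries an ethyl group and a hydrogen and is doubly bonded to N7, N7 carries a methyl group and a formal positive charge, and O9 on N7 carries a formal negative charge. Each alkyne is terminal: C3 carries a hydrogen and is triply bonded to C5. In both members two bonds form, C1-C5 and O9-C3, and none breaks as drawn. C1-N7 drops to a single bond, and C5-C3 drops to a double bond. Each product holds a five-membered ring of three carbons, one nitrogen and one oxygen, with the nitrogen and the oxygen bonded to each other. The ethyl group stands on C1 of that ring, the methyl group on N7 and the side chain on C5, and the formal charges are gone.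

The numbers compared are electronic energies in the gas phase; a barrier means, for both members, the height above the separated molecules; the energies at both levels rest on the geometries optimised at B3LYP-D3(BJ)/def2-SVP; at 1.0 kcal/mol or less a gap counts as too close to call. At B3LYP-D3(BJ)/def2-SVP the calculation gives 8.3 kcal/mol for the difluoromethyl member and 5.4 kcal/mol for the fluoro member; the fluoro member's is the lower by 2.9 kcal/mol. The difluoromethyl member's barrier stands at 13.9 kcal/mol and the fluoro member's at 10.7 kcal/mol at ωB97M-V/def2-TZVP: the two lie 3.2 kcal/mol apart, and the fluoro member has the lower barrier. The change from B3LYP-D3(BJ)/def2-SVP to ωB97M-V/def2-TZVP moves the difluoromethyl member's barrier by +5.6 kcal/mol and the fluoro member's by +5.3 kcal/mol: the gap (the fluoro member's barrier less the difluoromethyl member's) goes from -2.9 kcal/mol to -3.2 kcal/mol and so moves by 0.3 kcal/mol. Among 430 counted pairs that 410 reactions of the class form, the sizes of the moves have these medians: 4.8 kcal/mol for a barrier, 0.5 kcal/mol for a gap; for eight of ten gaps the move is 0.9 kcal/mol or less; of the 282 pairs with a called gap at B3LYP-D3(BJ)/def2-SVP the order is the same at ωB97M-V/def2-TZVP for 232, the other way round for 1 and too close to call for 49; the class's count takes in this pair too. As for a further pair of this class, take the gap at B3LYP-D3(BJ)/def2-SVP as the estimate of the gap at ωB97M-V/def2-TZVP, usually to within 0.9 kcal/mol; a barrier by itself moves by 4.8 kcal/mol in the median, at least twice as far as a gap (0.5 kcal/mol); these numbers leave aside how near either level comes to the truth. This pair's own move of the gap, 0.3 kcal/mol, lies within the 0.9 kcal/mol that covers eight cases of ten; and the order stands: the lower barrier is the fluoro member's at B3LYP-D3(BJ)/def2-SVP and at ωB97M-V/def2-TZVP.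

How often such an estimate holds was counted on some computed cases of the class; for further cases it may hold less often.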